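In both reactants, `[CH2:1]=[CH:9]/[C:2](=[CH:8]\[CH:10]=[CH:7]/[CH3:5])c1ccc(O)cc1` and `[CH2:1]=[CH:9]/[C:2](=[CH:8]\[CH:10]=[CH:7]/[CH3:5])OC`, the two ends of the seven-carbon chain C5, C7, C10, C8, C2, C9, C1 carry only hydrogens: C5 is a methyl carbon and C1 a methylene end. H5-C5 breaks and H5-C1 forms, while C5-C7, C10-C8 and C2-C9 each rise to a double bond and C7-C10, C8-C2 and C9-C1 each drop to a single bond.

The one change sits on neither of the atoms that exchange H5. It stands on C2, two bonds from C1 and four bonds from C5: a 4-hydroxyphenyl group in one member, a methoxy group in the other.

The forecaster pictured a helical transition state in which H5 bridges C5 and C1. It reasoned that the framework would be slightly short of electrons at C2, and that a lone pair of the methoxy oxygen should make this good. The 4-hydroxyphenyl ring should donate as well, but the forecaster argued that the helical twist would turn it out of plane and weaken that donation. The forecaster concluded that the methoxy member would have the lower barrier, and it guessed the size of the gap too.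

The level is ωB97M-V/def2-TZVP//B3LYP-D3(BJ)/def2-SVP in the gas phase and the energies are given in electronic energy, unless something else is named; a barrier is counted from the reactant at its lowest located minimum. On the direction of the change: the blind forecast that the methoxy member would have the lower barrier does not hold: the barrier in electronic energy above the reactant at its lowest located minimum at ωB97M-V/def2-TZVP//B3LYP-D3(BJ)/def2-SVP in the gas phase for the methoxy member, 31.4 kcal/mol, is higher than that for the 4-hydroxyphenyl member, 27.8 kcal/mol. The blind forecast of 1.5 kcal/mol for the gap by which the methoxy member would lie below the other, both barriers taken in electronic energy above the reactant at its lowest located minimum at ωB97M-V/def2-TZVP//B3LYP-D3(BJ)/def2-SVP in the gas phase, came out 5.1 kcal/mol too large.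

How far apart do the two barriers stand? The barrier in electronic energy above the reactant at its lowest located minimum at ωB97M-V/def2-TZVP//B3LYP-D3(BJ)/def2-SVP in the gas phase of the methoxy member lies 3.6 kcal/mol above that of the 4-hydroxyphenyl member.

What does each transition state look like around H5? The bond orders are of Wiberg's kind, in the IAO basis and the charges are IAO charges, at B3LYP-D3(BJ)/def2-SVP. The question starts at C1, the end of the chain on the side of C2, with H5-C1, and goes on to H5-C5. Take the 4-hydroxyphenyl member: H5-C1 at the transition state of the 4-hydroxyphenyl member, 1.37 Å, and H5-C5, 1.37 Å, are about the same. How far has each bond come? At the transition state of the 4-hydroxyphenyl member, H5-C5 and H5-C1 are about equally far along.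

The methoxy member comes next: H5-C1 at the transition state of the methoxy member, 1.38 Å, and H5-C5, 1.36 Å, are about the same. Its two bonds get the same question: at the transition state of the methoxy member, H5-C5 and H5-C1 are about equally far along.

Across the pair, the two members are about the same in the H5-C1 distance, the H5-C5 distance, the charge on H5, the charge on C5 and the charge on C1, all at the transition state. As for the place of the saddle point on the path, the transition state is central in both members.

Where does the step end? The products, `[CH2:5]=[CH:7]/[CH:10]=[CH:8]\[C:2](=[CH:9]/[CH3:1])c1ccc(O)cc1` and `[CH2:5]=[CH:7]/[CH:10]=[CH:8]\[C:2](=[CH:9]/[CH3:1])OC`, have a methyl end at C1 and a methylene end at C5. The reaction energy in electronic energy between the separate, relaxed molecules of the two sides at ωB97M-V/def2-TZVP//B3LYP-D3(BJ)/def2-SVP in the gas phase for the methoxy member, 2.5 kcal/mol, is higher than that for the 4-hydroxyphenyl member, 1.0 kcal/mol.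

And the barriers at the level of the geometries? The barrier in electronic energy above the reactant at its lowest located minimum at B3LYP-D3(BJ)/def2-SVP in the gas phase for the methoxy member, 25.4 kcal/mol, is higher than that for the 4-hydroxyphenyl member, 21.8 kcal/mol.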